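Which atoms of these two molecules join, and what sits on each of them?

The groups at the reacting atoms can be read straight from the drawing: `c1ccc([N-:2][N+:8]#[CH:7])cc1.CCO[C:9]#[CH:3]>>CCO[c:9]1[n:2](-c2ccccc2)[n:8][cH:7][cH:3]1`. The step drawn here, read from left to right, is a 1,3-dipolar cycloaddition of a nitrile imine to an alkyne. The nitrile imine is a chain of three atoms, C7, N8 and N2. C7 is a carbon with one hydrogen and a triple bond to N8, which carries the formal positive charge, while N2 carries the formal negative charge and a phenyl ring. The alkyne has two carbons, C9 and C3, joined by a triple bond. C9 carries an ethoxy group through its oxygen, and C3 carries one hydrogen. Two bonds form. C7-C3 forms between the two carbons that carry hydrogen, and N2-C9 forms between the nitrogen with the phenyl ring and the carbon with the ethoxy group. The drawn product, `CCO[c:9]1[cH:3][cH:7][n:8][n:2]1-c1ccccc1`, is a pyrazole, with a ring of five atoms. C7-N8 and C3-C9, each triple on the left of the drawing, stand there as ring bonds.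

Every barrier here is an electronic energy at B3LYP-D3(BJ)/def2-SVP; the geometries are those optimised in the gas phase, and a solvent model enters by single-point energies on them; the zero of every barrier is the separated molecules. For this step a barrier of 4.4 kcal/mol in the gas phase stands beside one of 6.3 kcal/mol in a conductor-like polarizable continuum model of acetonitrile; the shift with the change of medium is +1.9 kcal/mol. Taking the 341 counted steps of the class together, the shifts centre on a median of +2.1 kcal/mol, with eight of ten inside +1.3 kcal/mol to +3.1 kcal/mol; this step is one of the counted; it lies within that span. When a further step of the class is taken up, to get the barrier in the conductor-like model of acetonitrile, add 2.1 kcal/mol to the one in the gas phase; the margin that goes with the estimate is 1.0 kcal/mol, the farthest that the span runs from its median; no error of a continuum model is in that margin, only the spread of the shift. This step's barrier by the rule is 4.4 kcal/mol plus 2.1 kcal/mol, which is 6.5 kcal/mol, while the conductor-like model of acetonitrile gives 6.3 kcal/mol; the two lie 0.2 kcal/mol apart, inside the margin; without the 2.1 kcal/mol of the rule the gap is 1.9 kcal/mol.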